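In the drawn reaction `[N-:5]=[N+:7]=[O:3].c1cc(C[C:6]#[CH:4])co1>>c1cc(C[c:6]2[n:5][n:7][o:3][cH:4]2)co1`, the alkyne carbon C6 bears a methylene group that leads on to the furan ring, while C4 bears only its hydrogen. On the other partner, N5 stands at the end with the negative formal charge, N7 in the middle carries the positive one, and O3 sits at the other end. Two bonds form, O3-C4 and N5-C6, so the chain of three atoms and the two alkyne carbons end up in a new ring of five atoms.

As drawn, from left to right, this step is a 1,3-dipolar cycloaddition of nitrous oxide to an alkyne.

What would one expect of such a pair? From the structures one would expect nitrous oxide to be a reluctant dipole. The forecaster reasoned that a stable, linear and poorly polarizable molecule would pair badly with a simple alkyne. It thought the furylmethyl group nearly neutral electronically. The methylene should insulate the furan ring from the reaction. The forecaster expected both partners to bend in the transition state, and it reasoned that this distortion would add to the climb. The forecaster thought that two new ring bonds should outweigh the multiple-bond character given up. It reasoned that a weak nitrogen-oxygen bond and lone-pair repulsion in the product ring would temper that gain.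

How high is the saddle point, then? Here the level is ωB97M-V/def2-TZVP//B3LYP-D3(BJ)/def2-SVP in the gas phase, energies are told in electronic energy and a barrier is measured from the separated molecules, save where something else is named. The calculation gives a barrier of 28.1 kcal/mol above the separated molecules, in electronic energy at ωB97M-V/def2-TZVP//B3LYP-D3(BJ)/def2-SVP in the gas phase. The blind forecast of 27.0 kcal/mol for the barrier in electronic energy above the separated molecules at ωB97M-V/def2-TZVP//B3LYP-D3(BJ)/def2-SVP in the gas phase turned out 1.1 kcal/mol too low, which counts as a hit.

Is that the one possible count? The two partners also form a complex at the reactant end of the path, and the same saddle point has a barrier of 31.0 kcal/mol above the complex of the two partners, in electronic energy at ωB97M-V/def2-TZVP//B3LYP-D3(BJ)/def2-SVP in the gas phase. How far apart do the two starting points lie? Counted from the complex of the two partners the barrier in electronic energy at B3LYP-D3(BJ)/def2-SVP in the gas phase is 4.4 kcal/mol higher than counted from the separated molecules. Keep basis-set superposition in mind: with a double-zeta basis, partners that sit close use each other's basis functions, so the complex and the saddle point both come out a few kcal/mol too low relative to the separated molecules.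

What does a change of method do on unchanged structures? On the geometries optimised at B3LYP-D3(BJ)/def2-SVP, the saddle point's and those of the minima on both sides, the barrier in electronic energy above the separated molecules in the gas phase comes to 22.8 kcal/mol at B3LYP-D3(BJ)/def2-SVP, 25.6 kcal/mol at PBE0-D3(BJ)/def2-TZVP, 27.3 kcal/mol at ωB97X-D/def2-SVP and 28.1 kcal/mol at ωB97M-V/def2-TZVP. How far does each step away from the method of the geometries reach? Going from B3LYP-D3(BJ)/def2-SVP to PBE0-D3(BJ)/def2-TZVP//B3LYP-D3(BJ)/def2-SVP, in electronic energy in the gas phase, raises the barrier, counted from the separated molecules, by 2.8 kcal/mol, and going from B3LYP-D3(BJ)/def2-SVP to ωB97X-D/def2-SVP//B3LYP-D3(BJ)/def2-SVP, in electronic energy in the gas phase, raises the barrier, counted from the separated molecules, by 4.5 kcal/mol.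

Where does the step lead? The step has a reaction energy that comes to -46.6 kcal/mol between the separate, relaxed molecules of the two sides, in electronic energy at ωB97M-V/def2-TZVP//B3LYP-D3(BJ)/def2-SVP in the gas phase. The path has a reaction energy that comes to -43.7 kcal/mol between the minima at the two ends of the path, in electronic energy at ωB97M-V/def2-TZVP//B3LYP-D3(BJ)/def2-SVP in the gas phase. The same path has a reaction energy that comes to -41.6 kcal/mol between the minima at the two ends of the path, in electronic energy at B3LYP-D3(BJ)/def2-SVP in the gas phase. As to the energy of the whole step, the blind forecast of -32.0 kcal/mol for the reaction energy in electronic energy between the separate, relaxed molecules of the two sides at ωB97M-V/def2-TZVP//B3LYP-D3(BJ)/def2-SVP in the gas phase turned out 14.6 kcal/mol too high.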